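The question is how high the barrier stands for the step `N=[C:7]=[CH2:3].[H]/N=[C:4](/C#N)[NH2:6]>>[H]/N=[C:7](/[CH2:3]/[C:4](C#N)=N\[H])[NH2:6]`, how long its changing bonds are at the transition state, and what kind of transition state the step passes through.

The forecaster could see the structures, the bonds that change, the level of theory, the medium and what was asked; it could see no number of the calculation. Partner A is `[H]/N=[C:4](\[NH2:6])C#N`, which bears C4 and N6, and partner B is `[CH2:3]=[C:7]=N`, which bears C3 and C7. The drawn structures give the following. C4 of partner A carries the cyano group, an imino nitrogen and the amino nitrogen N6, while C7 of partner B stands between C3 and a terminal nitrogen. Two new bonds form, C3-C4 and C7-N6, and one bond breaks, C4-N6. In the same step C3-C7 drops to a single bond. N6 thus moves from C4 to C7, and the methylene carbon C3 ends up bonded to both C4 and C7. The reacting atoms C3, C4, N6 and C7 form a ring of four atoms at the transition state.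

The forecaster reasoned that this ring would force a partial disruption of the conjugation in partner A. It reasoned that this disruption would come before the new conjugation at C7 would be established. It judged that the nitrogen lone pair and the cyano group on C4 would help, but that they would not make the step cheap. The forecaster guessed a figure for the barrier above the complex of the two partners on this reasoning. The forecaster expected C4-N6 stretched at the transition state and C7-N6 somewhat shorter. The forecaster reasoned that the trade of the cumulene for a carbon-carbon single bond and two conjugated units should pay off in energy. It concluded that the transition state should be central.

Now the calculation. The optimised saddle point has a single imaginary frequency of 432i cm-1, and the path has a single stage. For the energies, unless something else is named, an energy here is an electronic energy at M06-2X/def2-TZVP on geometries from B3LYP-D3(BJ)/def2-SVP in the gas phase, and a barrier is counted from the complex of the two partners. The first thing to settle is what each partner pays to reach the geometry of the saddle point. The 31.0 kcal/mol of electronic energy to distort partner A, the 41.9 kcal/mol of electronic energy to distort partner B and the electronic interaction energy of -27.6 kcal/mol between them add up to the barrier of 45.3 kcal/mol in electronic energy above the separated molecules at B3LYP-D3(BJ)/def2-SVP in the gas phase. Between the two partners, the electronic distortion energy of partner B at B3LYP-D3(BJ)/def2-SVP in the gas phase, 41.9 kcal/mol, is larger than that of partner A, 31.0 kcal/mol. For the step itself the calculation arrives at a 58.0 kcal/mol barrier in electronic energy above the complex of the two partners at M06-2X/def2-TZVP//B3LYP-D3(BJ)/def2-SVP in the gas phase. The blind forecast of 36.0 kcal/mol for the barrier in electronic energy above the complex of the two partners at M06-2X/def2-TZVP//B3LYP-D3(BJ)/def2-SVP in the gas phase came out 22.0 kcal/mol too low. Over the whole path there is a -23.0 kcal/mol reaction energy in electronic energy between the minima at the two ends of the path at M06-2X/def2-TZVP//B3LYP-D3(BJ)/def2-SVP in the gas phase.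

The geometry comes next, beginning with the bond that breaks. Partner A enters with C4-N6 at 1.37 Å at the reactant end of the path, and the saddle point has C4-N6 at 1.61 Å at the transition state. The forecast of 1.80 Å for C4-N6 came out 0.19 Å too long. On the other side of N6 the optimised structure has C7-N6 at 1.55 Å. The forecast of 1.75 Å for C7-N6 came out 0.20 Å too long. The remaining edge of the ring shows C3-C4 at 2.16 Å. The two new bonds finish with C3-C4 at 1.51 Å at the product end of the path and C7-N6 at 1.38 Å.

The frontier orbitals of the partners are the next point: the gap from the HOMO of partner B to the LUMO of partner A at B3LYP-D3(BJ)/def2-SVP, 5.3 eV, is smaller than the gap from the HOMO of partner A to the LUMO of partner B at B3LYP-D3(BJ)/def2-SVP, 7.2 eV. For all that comes now, the bond orders are of Wiberg's kind, in the IAO basis and the charges are IAO charges, at B3LYP-D3(BJ)/def2-SVP. Between the partners, partner A has given up 0.13 e of charge at the transition state and partner B has taken up 0.13 e of charge at the transition state.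

The last question is where the saddle point stands on the way from one end of the path to the other. The ring carries C3-C4 with a bond order of 0.37 at the transition state, C7-N6 with a bond order of 0.80 and C4-N6 with a bond order of 0.73. It also holds C3-C7 with a bond order of 1.21. Set against both ends of the path, C7-N6 has made 69% of its change in bond order, while C3-C4 has made 37% of its change in bond order and C4-N6 has made 39% of its change in bond order. Along the path C3-C4 lags behind C7-N6, and along the path C4-N6 lags behind C7-N6. The three forming and breaking bonds have made 48% of their change in bond order on average at the transition state. The calculation assigns a synchronicity of 0.79 at the transition state. The blind forecast that the transition state would be central holds: the transition state is central.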